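`Cl[C:7]#[N+:2][N-:5]c1ccccc1.c1csc([CH:3]=[O:6])c1`

I start with the ring: C7, N2, N5, C3 and O6, five atoms in all. The reaction as drawn is `Cl[C:7]#[N+:2][N-:5]c1ccccc1.c1csc([CH:3]=[O:6])c1>>Cl[C:7]1=[N:2][N:5](c2ccccc2)[C@@H:3](c2cccs2)[O:6]1`. The step drawn here, read from left to right, is a 1,3-dipolar cycloaddition of a nitrile imine to a carbonyl group. Partner A is `Cl[C:7]#[N+:2][N-:5]c1ccccc1`, which bears N2, N5 and C7, and partner B is `[O:6]=[CH:3]c1cccs1`, which bears C3 and O6.

Now I read the structures. Chlorine sits on C7. A phenyl ring sits on N5. N2 carries a formal positive charge and N5 a formal negative one. C3 carries a hydrogen and a thiophene ring, and it is double-bonded to O6.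

What has to change? Two bonds form: C7-O6 and N5-C3. O6-C3 drops to a single bond. C7-N2 is drawn triple on the left and double on the right. The product shows no formal charges. I have three questions. Is there an intermediate on the way? Which partner gives up charge? What does each partner pay to get into shape?

I take the path itself next. The path runs in one stage. I move to the saddle point. How long are the new bonds there? The optimised structure has C7-O6 at 1.99 Å and N5-C3 at 2.41 Å at the transition state. In the closed ring I find C7-O6 measuring 1.36 Å at the product end of the path and N5-C3 measuring 1.47 Å.

How far has the bonding come? Charges are IAO charges and bond orders are Wiberg bond orders in the IAO basis, at B3LYP-D3(BJ)/def2-SVP. The bond order of N5-C3 at the transition state, 0.20, is smaller than that of C7-O6, 0.29. The bonds already present in the partners stand at a bond order of 2.03 for C7-N2 at the transition state, a bond order of 1.53 for O6-C3 and a bond order of 1.32 for N2-N5. The two forming bonds have made 24% of their change in bond order on average. I place the structure on the path: the saddle point is early.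

Now the charge. Partner A has given up 0.07 e of charge at the transition state, and partner B has taken up 0.07 e of charge at the transition state. I check the orbitals as well. The gap from the HOMO of partner B to the LUMO of partner A at B3LYP-D3(BJ)/def2-SVP, 4.6 eV, is larger than the gap from the HOMO of partner A to the LUMO of partner B at B3LYP-D3(BJ)/def2-SVP, 4.0 eV.

I turn to energies. The level is ωB97M-V/def2-TZVP//B3LYP-D3(BJ)/def2-SVP in the gas phase and the energies are given in electronic energy with zero-point energy, unless something else is named; a barrier is counted from the separated molecules. What does the bending cost each partner? The electronic distortion energy of partner A at B3LYP-D3(BJ)/def2-SVP in the gas phase, 12.9 kcal/mol, is larger than that of partner B, 3.4 kcal/mol. Next comes an electronic interaction energy of -16.8 kcal/mol between the two distorted partners at the transition state at B3LYP-D3(BJ)/def2-SVP in the gas phase.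

How high is the climb? The calculation gives a barrier in electronic energy with zero-point energy above the separated molecules at ωB97M-V/def2-TZVP//B3LYP-D3(BJ)/def2-SVP in the gas phase that comes to 4.6 kcal/mol. Where does the step end? It ends at a reaction energy of -54.5 kcal/mol in electronic energy with zero-point energy between the separate, relaxed molecules of the two sides at ωB97M-V/def2-TZVP//B3LYP-D3(BJ)/def2-SVP in the gas phase.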